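How does this ring ketone lose its carbon monoxide, `C[C@H:8]1[C:2](=[O:7])[CH2:3][CH:1]=[C:5]1c1ccccc1F>>C/[CH:8]=[C:5](\c1ccccc1F)[CH:1]=[CH2:3].[C-:2]#[O+:7]`, and how does the path run from one side to the other?

Let us read the bonds off the drawing. Two bonds have to break, C8-C2 and C3-C2, and these are the two bonds that hold C2 in the ring. C2 leaves with O7, and C2-O7 goes from the double bond of the ketone to the triple bond drawn for carbon monoxide. Three carbon-carbon bonds of the remaining chain are also redrawn: C8-C5 rises to a double bond, C1-C3 rises to a double bond, and C5-C1 drops to a single bond.

The step drawn here, read from left to right, is a cheletropic loss of carbon monoxide from a cyclic ketone to a diene.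

Keep the drawing in front of you for a moment. In `C[C@H:8]1[C:2](=[O:7])[CH2:3][CH:1]=[C:5]1c1ccccc1F` a ring of five carbon atoms carries the ketone. Walk round it from C2: C2 to C3, C3 to C1, C1 to C5, C5 to C8, and C8 back to C2. C8 bears the methyl group and one hydrogen. C3 is a methylene group. C5 bears the fluorophenyl group, whose fluorine stands on the ring carbon next to the point of attachment. In the diene `[CH2:3]=[CH:1]/[C:5](=[CH:8]/C)c1ccccc1F` the four ring carbons that stay behind form an open chain, running C8, C5, C1, C3, with C5-C1 between the two double bonds.

Four things stay open from the drawing alone. Where on the path does the transition state lie? How high is it? Do C8-C2 and C3-C2 change together, or one after the other? And how many stages does the path have?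

To answer these we walk along the path from the reactant end, and we need two conventions for that. For the energies, what follows is electronic energy at B3LYP-D3(BJ)/def2-SVP in the gas phase wherever nothing else is named, with each barrier counted from the minimum at the reactant end of the path. For the bonds, by bond order is meant the Wiberg bond order in the IAO basis, by charge the IAO charge.

The two ring bonds at C2 are the ones to watch, with the energy beside them. In the calculation, 23% into the stretch of the path in which the bonds change, the electronic energy at B3LYP-D3(BJ)/def2-SVP in the gas phase stands at 36.2 kcal/mol above the minimum at the reactant end of the path; C8-C2 is 1.79 Å long (bond order 0.77), C3-C2 is 1.81 Å long (0.78).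

Now go on to the top of the climb. Where does the transition state lie on the stretch we are following? On the computed path, the transition state comes at 52% of the stretch of the path in which the bonds change. Judged by how far the bond changes have come, the transition state is central.

How high is that saddle point? Its height comes out as a barrier of 52.9 kcal/mol in electronic energy above the minimum at the reactant end of the path at B3LYP-D3(BJ)/def2-SVP in the gas phase, set beside a barrier of 55.1 kcal/mol in electronic energy above the minimum at the reactant end of the path at ωB97M-V/def2-TZVP//B3LYP-D3(BJ)/def2-SVP in the gas phase.

Now take the bonds at C2 as a pair. Do they break in turn, or as a pair? Along the path C3-C2 and C8-C2 change together.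

And the number of stages? The path has a single stage.

Past the transition state, look once more at C2 and the two carbons that held it in the ring. Next on the path, 98% into the stretch of the path in which the bonds change, the electronic energy at B3LYP-D3(BJ)/def2-SVP in the gas phase stands at 38.3 kcal/mol above the minimum at the reactant end of the path; C8-C2 is 2.59 Å long (bond order 0.07), C3-C2 is 2.72 Å long (0.05). The point at 98% of that stretch is not the path's end: its energy stands 8.7 kcal/mol above the minimum at the product end of the path. The calculation gives the step a 29.6 kcal/mol reaction energy in electronic energy between the minima at the two ends of the path at B3LYP-D3(BJ)/def2-SVP in the gas phase.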